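Which bonds have to be made and broken in `C[C:5]1=[N+:4]([O-:9])CCC1.C[C:3]#[C:2]c1ncco1>>C[C@@:5]12CCC[N:4]1[O:9][C:2](c1ncco1)=[C:3]2C`? Read them off the drawing with me. Two new bonds form, C5-C3 and O9-C2. You also see C5-N4 drop to a single bond and C3-C2 drop to a double bond.

Where are these atoms? C5 is the ring carbon of the nitrone that carries a methyl group, and that ring has five atoms. N4 is its ring nitrogen, with a formal plus charge, and O9 is the oxygen on N4, with a formal minus charge. On the alkyne, C3 carries the methyl group, while C2 carries the ring that holds one nitrogen and one oxygen. In the product, N4 and O9 are still bonded to each other, neither has a formal charge, and C2 is now bonded to O9.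

The step drawn here, read from left to right, is a 1,3-dipolar cycloaddition of a nitrone to an alkyne.

The saddle point and the minima on both sides were optimised at B3LYP-D3(BJ)/def2-SVP, in the gas phase. Every other level you meet today is a single point on those structures. So what do you want to ask? How high is the barrier at each level, and how far does each single point stand from the geometry's own level?

Unless something else is named, an energy here is an electronic energy at B3LYP-D3(BJ)/def2-SVP in the gas phase and a barrier is counted from the complex of the two partners. On that footing, this step has a barrier that comes to 21.0 kcal/mol above the complex of the two partners, in electronic energy at B3LYP-D3(BJ)/def2-SVP in the gas phase. Now take the first single point, and you find a barrier that comes to 22.5 kcal/mol above the complex of the two partners, in electronic energy at M06-2X/6-31G(d)//B3LYP-D3(BJ)/def2-SVP in the gas phase. Keep that method, change the basis set, and you have a barrier that comes to 25.1 kcal/mol above the complex of the two partners, in electronic energy at M06-2X/def2-TZVP//B3LYP-D3(BJ)/def2-SVP in the gas phase. The remaining level gives a barrier that comes to 22.9 kcal/mol above the complex of the two partners, in electronic energy at ωB97X-D/def2-SVP//B3LYP-D3(BJ)/def2-SVP in the gas phase.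

What about the two ends of the path? Begin with the geometry's own level, where you find a reaction energy that comes to -34.4 kcal/mol between the minima at the two ends of the path, in electronic energy at B3LYP-D3(BJ)/def2-SVP in the gas phase. The first single point has a reaction energy that comes to -42.0 kcal/mol between the minima at the two ends of the path, in electronic energy at M06-2X/6-31G(d)//B3LYP-D3(BJ)/def2-SVP in the gas phase. With the other basis set, you read a reaction energy that comes to -35.6 kcal/mol between the minima at the two ends of the path, in electronic energy at M06-2X/def2-TZVP//B3LYP-D3(BJ)/def2-SVP in the gas phase. The remaining level has a reaction energy that comes to -40.1 kcal/mol between the minima at the two ends of the path, in electronic energy at ωB97X-D/def2-SVP//B3LYP-D3(BJ)/def2-SVP in the gas phase.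

Now back to the barrier: how far does each single point lie from the reference? Take the levels in the same order. With B3LYP-D3(BJ)/def2-SVP as the reference, M06-2X/6-31G(d)//B3LYP-D3(BJ)/def2-SVP gives a barrier, counted from the complex of the two partners, that is 1.5 kcal/mol higher, in electronic energy in the gas phase. Next in line, with B3LYP-D3(BJ)/def2-SVP as the reference, M06-2X/def2-TZVP//B3LYP-D3(BJ)/def2-SVP gives a barrier, counted from the complex of the two partners, that is 4.1 kcal/mol higher, in electronic energy in the gas phase. And for the remaining level, with B3LYP-D3(BJ)/def2-SVP as the reference, ωB97X-D/def2-SVP//B3LYP-D3(BJ)/def2-SVP gives a barrier, counted from the complex of the two partners, that is 1.9 kcal/mol higher, in electronic energy in the gas phase.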